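`O=C1N[C@H]([C:7](Cc2ccc(F)cc2F)=[O:3])Cc2cncn21.[IrH+:4]<-1<-2<-3<-4<-5([N:2](CC[NH2:5]1)S(=O)(c1ccc(cc1)C)=O)<-[c-]1(C)[c]2([c]3(C)[c]4(C)[c]15C)C`

I begin with the organic partner, a ketone. Its carbonyl is C7 with O3, and it has no bond to iridium. C7 carries a difluorobenzyl group and a ring carbon of a six-membered cyclic urea fused to an imidazole.

`O=C1N[C@H]([C:7](Cc2ccc(F)cc2F)=[O:3])Cc2cncn21.[IrH+:4]<-1<-2<-3<-4<-5([N:2](CC[NH2:5]1)S(=O)(c1ccc(cc1)C)=O)<-[c-]1(C)[c]2([c]3(C)[c]4(C)[c]15C)C>>O=C1N[C@H]([C@H:7](Cc2ccc(F)cc2F)[OH:3])Cc2cncn21.[Ir+:4]1<-2<-3<-4<-5(<-[c]6([c]2([c-]5([c]4(C)[c]36C)C)C)C)[N:2](CC[NH:5]1)S(=O)(=O)c1ccc(cc1)C`

Behind both energies and geometries stands the neural network potential OrbMol v2. Now I read the drawing. Arrows mark ligand atoms that lend electrons to the metal, and arrows from neighbouring carbons stand for one side-on hold. In the starting complex Ir4 holds pentamethylcyclopentadienyl and a tosylated ethylenediamine. The chelate ring is five-membered and holds Ir4, N2 and N5. N2 carries the tosyl group. N5 carries two hydrogens, and H5 is one of them. H4 sits on Ir4. The whole is neutral, as the charges drawn on the metal and on its ring cancel. At the start and at the end the two molecules make up one complex. The change drawn is a transfer of two hydrogens, one from iridium and one from nitrogen, to a carbonyl group. In the drawing C7-H4 and O3-H5 form while Ir4-H4 and N5-H5 break. The ketone ends as an alcohol, and C7 becomes a stereocentre.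

The forecaster had the drawing, the kind of step, the method and a note on the starting form, and no number. The forecaster read the ring of five methylated carbons as bulky and electron-rich, and it noted that the sulfonyl group deactivated one chelate nitrogen while N5 kept an acidic proton, H5. It reasoned that the transfer ran outer-sphere through a six-membered ring, with the carbonyl staying off iridium, H5 reaching O3 first and polarising the carbonyl, and H4 then moving as a hydride to C7. It judged the ketone fairly electrophilic, with withdrawing groups on both sides of C7 that lowered the barrier and moved the saddle point earlier. It weighed against this a strong bond from iridium to hydrogen and a little cost from crowding between the methylated ring and the branched ketone. It expected only a modest barrier, counted from a hydrogen-bonded gas-phase minimum with nothing around to stabilise charge separation. It also expected the hydride to lead, with the proton lagging and H5 still largely on N5, Ir4-H4 stretched only modestly and C7-H4 still long.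

OrbMol v2 was fitted to ωB97M-V/def2-TZVPD, and a small network taught at that level on like steps corrected its electronic energies. I take the energies first. Barriers count from the starting minimum, in gas-phase electronic energy. The step has a 15.1 kcal/mol barrier. Only one starting arrangement and conformer of the partners was followed. The guess for the barrier, 9.0 kcal/mol, turned out 6.1 kcal/mol too low. End minus start is 0.9 kcal/mol, too little to call one the lower. Electronic energies contain no zero-point energy, and a hydrogen moves in this step.

Now I turn to the hydride. Ir4-H4 is 1.61 Å in the starting form and 1.93 Å at the top of the barrier. The guess for Ir4-H4 at the saddle, 1.73 Å, came out 0.20 Å too short. C7-H4 goes from 1.26 Å at the top of the barrier to 1.10 Å in the final form. For C7-H4 at the saddle the forecast was 1.58 Å, 0.32 Å too long. The hydride still bridges metal and carbon at the saddle point, nearer to carbon, while the proton is on the move. The angle Ir4-H4-C7 measures 154° at the top of the barrier.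

What does the proton do? N5-H5 is 1.02 Å in the starting form and 1.08 Å at the top of the barrier. At the top of the barrier the angle N5-H5-O3 comes to 164°. No length is given for O3-H5 at the saddle, where the method is less certain. O3-H5 is 0.99 Å in the final form.

I still have the carbonyl and the chelate to check. In the starting form O3-C7 is 1.21 Å, at the top of the barrier 1.31 Å, in the final form 1.41 Å. Ir4-N5 moves from 2.15 Å in the starting form to 2.11 Å at the top of the barrier and to 2.00 Å in the final form. Ir4-N2 runs from 2.12 Å through 2.09 Å at the top of the barrier to 2.01 Å.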